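Your question was how the bonds change in this reaction: `CC(=O)[N-:1][N+:7](C)=[CH2:5].c1cncc([C:6]#[CH:3])c1>>CC(=O)[N:1]1[N:7](C)[CH2:5][CH:3]=[C:6]1c1cccnc1`. Let us take it slowly and begin with the drawing. In the left-hand molecule, `[CH2:5]=[N+:7](C)[N-:1]C(C)=O`, N1 bears a negative formal charge and an acetyl group. N1 is bonded to N7, which bears a positive formal charge and a methyl group. N7 is double-bonded to C5, a methylene end. In the other molecule, `[CH:3]#[C:6]c1cccnc1`, C3 and C6 are joined by a triple bond; C3 bears one hydrogen, and C6 bears a pyridine ring. In the product, `CC(=O)[N:1]1[C:6](c2cccnc2)=[CH:3][CH2:5][N:7]1C`, the acetyl group still sits on N1, the methyl group on N7 and the pyridine ring on C6, and C3 keeps its hydrogen. The product holds a five-membered ring. Reading across the arrow, two bonds form: C5-C3 forms and N1-C6 forms. C5-N7 drops to a single bond. C3-C6 drops to a double bond. Both formal charges are gone in the product. Keep this drawing beside you for the rest of the answer.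

As drawn, from left to right, this step is a 1,3-dipolar cycloaddition of an azomethine imine to an alkyne.

To follow the path itself we need two conventions. Unless the sentence names something else, read every energy as electronic energy at B3LYP-D3(BJ)/def2-SVP in the gas phase and every barrier as measured from the complex of the two partners. Also, charges are IAO charges and bond orders are Wiberg bond orders in the IAO basis.

Look at the two pairs of atoms that end up bonded: C5 with C3, and N1 with C6. The point at 24% of the stretch of the path in which the bonds change has an electronic energy at B3LYP-D3(BJ)/def2-SVP in the gas phase of 8.3 kcal/mol above the complex of the two partners, with 2.20 Å for C5-C3 (bond order 0.29), 2.58 Å for N1-C6 (0.14).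

Where does the transition state lie? The transition state is reached at 27% of the stretch of the path in which the bonds change. How high is it? The calculation has a barrier of 8.4 kcal/mol above the complex of the two partners, in electronic energy at B3LYP-D3(BJ)/def2-SVP in the gas phase. Beside it stands a barrier of 12.9 kcal/mol above the complex of the two partners, in electronic energy at ωB97M-V/def2-TZVP//B3LYP-D3(BJ)/def2-SVP in the gas phase. Is that position early or late? Early or late is judged here by the bond orders: on average the two forming bonds have come 24% of their way at the transition state (early under 40%, late over 60%), which makes it early; the place on the way, in per cent of the stretch, is a second measure.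

Do C5-C3 and N1-C6 change together, or one after the other? Along the path N1-C6 lags behind C5-C3. How far along the stretch is each bond half changed? C5-C3 is half changed at 34% of the stretch of the path in which the bonds change, and N1-C6 is half changed at 68% of that stretch.

Look once more at N1-C6 and C5-C3. The point at 74% of the stretch of the path in which the bonds change has an electronic energy at B3LYP-D3(BJ)/def2-SVP in the gas phase of 16.9 kcal/mol below the complex of the two partners, with 1.55 Å for C5-C3 (bond order 0.94), 1.99 Å for N1-C6 (0.60).

The path goes on beyond the point at 74% of that stretch: the energy there is still 39.2 kcal/mol above the minimum at the product end of the path. For the whole step, the calculation finds a reaction energy of -56.1 kcal/mol between the minima at the two ends of the path, in electronic energy at B3LYP-D3(BJ)/def2-SVP in the gas phase.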